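Groups first, straight off the drawing: `O=[N+]([O-])c1ccc([C:3]2=[CH:1][C:7](=O)[C@H:2]2F)cc1` carries fluorine and one hydrogen on C2, a carbonyl oxygen on C7, one hydrogen on C1 and a para-nitrophenyl group on C3. On the other side stands `O=[N+]([O-])c1ccc(/[C:3]([CH:1]=[C:7]=O)=[CH:2]\F)cc1`, an open chain with the para-nitrophenyl group on C3, fluorine and one hydrogen on the end carbon C2, one hydrogen on C1, and the oxygen on C7 at the far end of the chain.

The step drawn here, read from left to right, is an electrocyclic ring opening of a cyclobutenone to a vinylketene.

The left-hand molecule holds a four-membered ring of carbon atoms, and the benzene ring hangs off that ring by a single bond. Inside the small ring, C3 and C1 share the double bond, and the carbonyl carbon C7 stands between C1 and C2. C2 is a stereocentre, drawn with one defined configuration, and its two ring neighbours are C3 and C7. On the way to the right-hand side, C7-C2 breaks, and it is the one bond drawn as broken. No new bond joins two atoms that were unbonded on the left. C3-C2 rises to a double bond, C7-C1 rises to a double bond, and C1-C3 drops to a single bond. On the right, C7 has two double bonds, one to C1 and one to oxygen, and that pair is the ketene unit. C2 is no stereocentre on the right. The stereochemistry drawn there belongs to the C3-C2 double bond, with fluorine on the same side as the benzene ring.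

One set of geometries, optimised at B3LYP-D3(BJ)/def2-SVP, serves both levels; all energies are electronic energies in the gas phase; by reaction energy is meant the difference between the reactant and the product, each at its lowest located minimum. This step's reaction energy reads -1.3 kcal/mol at B3LYP-D3(BJ)/def2-SVP and -2.3 kcal/mol at B3LYP-D3(BJ)/def2-TZVP: a shift of -1.0 kcal/mol. Among the 919 steps counted for this class, shifts run from -2.9 kcal/mol to -0.7 kcal/mol in eight cases of ten, with a median of -1.8 kcal/mol; this step is among those counted and lies inside that span. On a further step of the class, take 1.8 kcal/mol off the value at B3LYP-D3(BJ)/def2-SVP, and the result estimates that step's reaction energy at B3LYP-D3(BJ)/def2-TZVP, give or take 1.1 kcal/mol (how far that span reaches from its median); such a margin covers the move from one level to the other and says nothing of the error left at the second. This step by the rule: -1.3 kcal/mol less 1.8 kcal/mol comes to -3.1 kcal/mol, against -2.3 kcal/mol at B3LYP-D3(BJ)/def2-TZVP; the two values lie 0.8 kcal/mol apart, inside the margin.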